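`[CH:6]#[N+:3][CH2-:9].C[C:4](C)=[CH:5]Oc1ccccc1>>C[C:4]1(C)[CH:6]=[N:3][CH2:9][C@H:5]1Oc1ccccc1`

`[CH:6]#[N+:3][CH2-:9].CCOC(=O)[CH:5]=[C:4](C)C>>CCOC(=O)[C@H:5]1[CH2:9][N:3]=[CH:6][C:4]1(C)C`

Each of the two reactions drawn here, read from left to right, is a 1,3-dipolar cycloaddition of a nitrile ylide to an alkene.

Same in both: the nitrile ylide, where the terminal carbon C6 is bonded to N3, which carries the formal plus charge, and N3 is bonded to the methylene carbon C9, which carries the formal minus charge. Also the same: the alkene carbon C4 with its two methyl groups, double-bonded to C5, which holds one hydrogen. Two bonds form, C6-C4 and C9-C5, and no bond breaks as drawn. C4-C5 drops to a single bond, and C6-N3 drops from a triple to a double bond. The one change is the group on C5. It sits directly on an atom that takes a new bond, right next to C4. In the phenoxy member, that group is an oxygen linking C5 to a benzene ring. In the ethoxycarbonyl member, it is an ester group, attached through its carbonyl carbon, with an ethyl group on the other oxygen. Each product is a five-membered ring with one nitrogen and one carbon-nitrogen double bond. In that ring, C5 has C9 and C4 as neighbours and keeps its hydrogen and the changed group, and it is drawn as a stereocentre. C4 keeps both methyl groups.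

The geometries come from B3LYP-D3(BJ)/def2-SVP for both levels; both members' barriers are counted from the separated molecules; which barrier is the lower is said only for gaps over 1.0 kcal/mol; all barriers here are electronic energies in the gas phase.

The phenoxy member comes to a barrier of 8.7 kcal/mol at B3LYP-D3(BJ)/def2-SVP, the ethoxycarbonyl member to one of 2.3 kcal/mol, a gap of 6.4 kcal/mol with the ethoxycarbonyl member as the lower.

At B3LYP-D3(BJ)/def2-TZVP, the phenoxy member has a barrier of 10.9 kcal/mol and the ethoxycarbonyl member one of 4.4 kcal/mol; the gap is 6.5 kcal/mol, and the lower barrier is the ethoxycarbonyl member's.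

The phenoxy member's barrier moves by +2.2 kcal/mol from B3LYP-D3(BJ)/def2-SVP to B3LYP-D3(BJ)/def2-TZVP, the ethoxycarbonyl member's by +2.1 kcal/mol; taken as the ethoxycarbonyl member's barrier less the phenoxy member's, the gap is -6.4 kcal/mol at B3LYP-D3(BJ)/def2-SVP and -6.5 kcal/mol at B3LYP-D3(BJ)/def2-TZVP, a move of 0.1 kcal/mol.

For the 128 pairs counted in this class, which 130 reactions make up, the sizes of the moves have these medians: 2.0 kcal/mol for a barrier, 0.2 kcal/mol for a gap; for eight of ten gaps the move is 0.5 kcal/mol or less; 94 of the pairs have a gap that is called at B3LYP-D3(BJ)/def2-SVP: at B3LYP-D3(BJ)/def2-TZVP the order is kept in 92 of these, turned round in none and too close to call in 2; this pair is one of those counted.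

For a further pair of this class, take the gap at B3LYP-D3(BJ)/def2-SVP as the estimate of the gap at B3LYP-D3(BJ)/def2-TZVP, usually to within 0.5 kcal/mol; the barriers themselves move at least twice as far: 2.0 kcal/mol in the median against 0.2 kcal/mol; none of these numbers says how accurate either level is.

With 0.1 kcal/mol, the move of this pair's gap lies within the allowance of 0.5 kcal/mol; the order of the two holds, with the ethoxycarbonyl member the lower at B3LYP-D3(BJ)/def2-SVP as at B3LYP-D3(BJ)/def2-TZVP.

How often such an estimate holds was counted on some computed cases of the class; for further cases it may hold less often.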